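`Fc1cc(F)cc([C:1]2=[CH:9][C@@H:8]3O[C@H:4]2[CH:5]=[CH:7]3)c1>>Fc1cc(F)cc([C:1]#[CH:9])c1.o1[cH:8][cH:7][cH:5][cH:4]1`

`Fc1c(F)c(F)c([C:1]2=[CH:9][C@@H:8]3O[C@H:4]2[CH:5]=[CH:7]3)c(F)c1F>>Fc1c(F)c(F)c([C:1]#[CH:9])c(F)c1F.o1[cH:8][cH:7][cH:5][cH:4]1`

Taken from left to right as drawn, the one reaction is a retro-Diels-Alder loss of an alkyne from a 7-oxanorbornadiene to a furan and so is the other.

One thing separates the two structures: the aryl group on C1 is a 3,5-difluorophenyl group in the 3,5-difluorophenyl member and a pentafluorophenyl group in the pentafluorophenyl member, where the three remaining ring hydrogens of the former are fluorines as well. Reading the left-hand side of each reaction, I see one bicyclic molecule: a six-membered carbon ring of C1, C9, C8, C7, C5 and C4, with an oxygen bridging C4 and C8. Its two double bonds are C1-C9 and C7-C5. The right-hand side has two molecules: an aryl alkyne built on C1 and C9, and furan, whose five-membered ring holds the bridging oxygen with C4, C5, C7 and C8.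

The bond changes are the same in both reactions. Two bonds are lost: C8-C9 and C4-C1. No pair of atoms is newly joined on the right-hand side, but three links there carry extra bonds: C1-C9 is a triple bond, and C8-C7 and C5-C4 are double bonds, each single on the left-hand side apart from C1-C9, which is double there. C7-C5 is a single bond on the right-hand side.

The changed group stands directly on C1, an atom that loses a bond, on the left-hand side, and it stays on C1 at the end of the alkyne on the right-hand side. Its fluorines stand further off, on the aryl ring. The furan carries no part of the group.

Both reaction energies are defined alike: the difference between the separate, relaxed molecules of the two sides, with the left-hand side subtracted; a difference of 1.0 kcal/mol or less is too close to call; above that, the lower reaction energy is the more negative or less positive one; neither the kind of energy nor the level changes: each number is an electronic reaction energy at B3LYP-D3(BJ)/def2-SVP; the same structures, those optimised in the gas phase, are used in both media. In the gas phase the reaction energy of the 3,5-difluorophenyl member is 13.0 kcal/mol and that of the pentafluorophenyl member 14.9 kcal/mol: a difference of 1.9 kcal/mol, and the 3,5-difluorophenyl member lies lower. Taken in a conductor-like polarizable continuum model of toluene, the reaction energy is 13.1 kcal/mol in the 3,5-difluorophenyl member's case and 14.5 kcal/mol in the pentafluorophenyl member's; the 3,5-difluorophenyl member's reaction energy is the lower of the two, by 1.4 kcal/mol. The pentafluorophenyl member's reaction energy less the 3,5-difluorophenyl member's equals the energy of an exchange on paper, in which the pentafluorophenyl member's reaction runs forwards and the 3,5-difluorophenyl member's backwards. On going from the gas phase to the conductor-like model of toluene the reaction energy of the 3,5-difluorophenyl member shifts by +0.1 kcal/mol, the one of the pentafluorophenyl member by -0.4 kcal/mol: the difference goes from +1.9 kcal/mol to +1.4 kcal/mol, a change of 0.5 kcal/mol. Within the class (202 counted pairs from 157 reactions), a pair's difference changes by a median of 0.2 kcal/mol, against 0.6 kcal/mol for a reaction energy alone, both as sizes; in eight pairs out of ten the change is 0.4 kcal/mol or less; a lower member is named in the gas phase in 108 pairs; in the conductor-like model of toluene that member stays lower in 101, gives way in none, and the call is too close in 7; that count includes this pair. On a further pair from this class, take the difference as it stands in the gas phase and use that value in the conductor-like model of toluene: eight pairs out of ten stay within 0.4 kcal/mol; the lower member stays the lower in 101 of 108 pairs that can be ranked; for a single reaction energy the median shift is 0.6 kcal/mol, two times the difference's 0.2 kcal/mol or more; the counts compare one setting with the other and give no verdict on the continuum model. The rule, applied to this pair, misses by 0.5 kcal/mol, outside the 0.4 kcal/mol allowed; in the gas phase as in the conductor-like model of toluene, the lower reaction energy belongs to the 3,5-difluorophenyl member.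

How often such an estimate holds was counted on some computed cases of the class; for further cases it may hold less often.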